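In `C/[N:4]=[C:1](\C)[O:6][C:7](=O)c1ccc(Cl)cc1>>C[N:4]([C:1](C)=[O:6])[C:7](=O)c1ccc(Cl)cc1`, the bond to be made is N4-C7 and the bond to be broken is O6-C7. C7 is the carbonyl carbon that carries the chlorophenyl ring; in the reactant it is bonded to O6, and in the product it is bonded to N4. Around C1 the drawing changes as well: C1-O6 rises to a double bond and C1-N4 drops to a single bond. The step drawn here, read from left to right, is a Mumm rearrangement.

How high is the pass between these two structures? Before any figure can be trusted, something else has to be settled. What kind of energy is meant, counted from which structure, at which level of theory, and in which medium? A barrier quoted without those answers is a number with no meaning. Barriers are counted from the reactant at its lowest located minimum; unless something else is named they are given in electronic energy, in the gas phase, at ωB97M-V/def2-TZVP//B3LYP-D3(BJ)/def2-SVP. On those terms the step faces a 22.1 kcal/mol barrier in electronic energy above the reactant at its lowest located minimum at ωB97M-V/def2-TZVP//B3LYP-D3(BJ)/def2-SVP in the gas phase.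

Is that one figure the whole answer? The saddle point and the minima can stay exactly as they are while the method that prices them changes, and the figure then has to be asked for again. With the saddle point and the minima on both sides kept as optimised at B3LYP-D3(BJ)/def2-SVP, the barrier in electronic energy above the reactant at its lowest located minimum in the gas phase comes to 21.3 kcal/mol at B3LYP-D3(BJ)/def2-SVP, 24.4 kcal/mol at M06-2X/6-311+G(d,p), 19.9 kcal/mol at PBE0-D3(BJ)/def2-TZVP, 22.1 kcal/mol at ωB97X-D/def2-SVP and 22.1 kcal/mol at ωB97M-V/def2-TZVP.

What is each change worth, measured against the level that produced the geometries? Take the comparisons one at a time. Going from B3LYP-D3(BJ)/def2-SVP to M06-2X/6-311+G(d,p)//B3LYP-D3(BJ)/def2-SVP, in electronic energy in the gas phase, raises the barrier, counted from the reactant at its lowest located minimum, by 3.1 kcal/mol. The second comparison needs the same care: going from B3LYP-D3(BJ)/def2-SVP to PBE0-D3(BJ)/def2-TZVP//B3LYP-D3(BJ)/def2-SVP, in electronic energy in the gas phase, lowers the barrier, counted from the reactant at its lowest located minimum, by 1.4 kcal/mol. For the third, going from B3LYP-D3(BJ)/def2-SVP to ωB97X-D/def2-SVP//B3LYP-D3(BJ)/def2-SVP, in electronic energy in the gas phase, moves the barrier, counted from the reactant at its lowest located minimum, by 0.8 kcal/mol, which counts as about the same.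

These numbers speak to the height of the pass alone. One question remains: where does the step lead? The path ends at `C[C:1](=[O:6])[N:4](C)[C:7](=O)c1ccc(Cl)cc1`, where N4 carries its methyl group and is joined to both C1 and C7. What has to be known now is how the two ends compare in energy.

The two ends show a reaction energy of -16.5 kcal/mol in electronic energy between the minima at the two ends of the path at B3LYP-D3(BJ)/def2-SVP in the gas phase. The same two ends show a reaction energy of -15.0 kcal/mol in electronic energy between the minima at the two ends of the path at ωB97M-V/def2-TZVP//B3LYP-D3(BJ)/def2-SVP in the gas phase.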